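Look at the bonds that have to be made and broken in this reaction: `CCOC(=O)[N-:1]/[N+:8](C)=[N:5]/C.C[CH:6]=[CH2:3]>>CCOC(=O)[N:1]1[N:8](C)[N:5](C)[CH2:3][C@@H:6]1C`. Which bonds are new? There are two: N5-C3 and N1-C6 form in the same step. And what has to be broken? Go through the drawing atom by atom, and you see that every pair of atoms joined on the left is still joined on the right. What gives way is bond multiplicity: N5-N8 drops to a single bond, and C3-C6 drops to a single bond. N1-N8 is a single line on both sides of the arrow.

Now take the two partners in turn. On the left you have a chain of three nitrogens. N1 carries the ester group and a formal negative charge, N8 carries a methyl group and a formal positive charge, and N5 carries a methyl group of its own. The other partner is propene: C3 is the methylene end of its double bond, and C6 bears the methyl group.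

Which end meets which? As drawn, N5 goes to C3 and N1 goes to C6, so the nitrogen with the ester group ends up bonded to the carbon with the methyl group. What do you have on the right? A ring of five atoms, running N1, N8, N5, C3, C6 and back to N1, with single bonds all the way round and both formal charges gone. C6 is now a stereocentre, drawn as one configuration. And between the two sides? At the saddle point the reacting atoms form a ring of five atoms, and the shape is endo. How high is the pass over it?

No structure was relaxed in a solvent: each number there rests on single points at the gas-phase geometries and is set against the gas phase; energies are electronic, at B3LYP-D3(BJ)/def2-SVP, the barrier counted from the complex of the two partners; 0.5 kcal/mol or less counts as about the same. The calculation finds a barrier of 14.1 kcal/mol in the gas phase for this step. In acetonitrile the conductor-like model raises the barrier by 0.2 kcal/mol and SMD lowers it by 0.1 kcal/mol: both count as about the same as in the gas phase. Keep the ester group in view: it stays on N1 from the left of the arrow to the right. In toluene the conductor-like model raises the barrier by 0.2 kcal/mol and SMD lowers it by 0.5 kcal/mol: both count as about the same as in the gas phase. The methyl group on N8 likewise stays where it is drawn. In the conductor-like model the barrier comes out about the same in acetonitrile and in toluene: 0.0 kcal/mol apart. Charges are IAO charges. The labelled atoms are N1, N8 and N5 of the nitrogen chain and C3 and C6 of the alkene; at them N5-C3 and N1-C6 form, while N5-N8 and C3-C6 each drop to a single bond. The labelled atoms bear 0.33 e less charge, whatever its sign, at the transition state than at the reactant end of the path. Take 100 steps computed alike whose labelled atoms bear over 0.10 e less charge, signs aside, at the transition state: acetonitrile in the conductor-like model lowers the barrier in 31 of them, leaves it about the same in 35 and raises it in 34; this step is among the 35 with about the same barrier; in SMD acetonitrile leaves this step's barrier about the same.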